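We begin with what stays put on both sides of the step: the pyridine ring with its nitrile and hexylamino group, the gem-dimethyl carbon in the fused ring, and the tolyl sulfonyl group. Here is the step on our board: `CCCCCCNc1nc2c(cc1C#N)[C:1](=[O:6])CC(C)(C)C2.[RuH:5]<-1<-2<-3<-4<-5<-6([N](CC[NH2:4]6)S(c6ccc(C)cc6)(=O)=O)<-[c]6([cH]1[c]5([cH]4[c]2(C)[cH]36)C)C>>CCCCCCNc1nc2c(cc1C#N)[C@@H:1]([OH:6])CC(C)(C)C2.[Ru:5]<-1<-2<-3<-4<-56(<-[cH]7[c]1([cH]2[c]5(C)[cH]4[c]37C)C)[NH:4]CC[N]6S(c1ccc(C)cc1)(=O)=O`. The step is the reduction of a carbonyl group by a ruthenium hydride and the amine bound beside it. In the starting complex Ru5 holds mesitylene and a tosylated ethylenediamine. Ru5 also carries H5, N4 beside it carries H4, and C1 and O6 make up the ketone on the fused ring. Structures and energies stem from a neural network potential named OrbMol v2. As the drawing has it, C1-H5 and O6-H4 form, and Ru5-H5 and N4-H4 break. This is a single step of the cycle, from a complex taken as already formed. The two drawn molecules lie together as a single complex at the start and at the end.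

The forecaster was given the structures, the type of step, the method and a remark on the start, but no number. The forecaster reasoned that the electron-rich mesitylene ring, crowded but a strong donor, made H5 hydridic, while the tosyl group drew density from its nitrogen, which made the N4-H4 proton more acidic and stabilised the amido product. It expected one concerted, asynchronous step through a six-membered ring, with the hydride leading from Ru5 to C1 and O6 taking H4 late from N4 along a strong hydrogen bond. It judged C1 only moderately electrophilic, as the ring nitrogen and nitrile withdrew electrons while the hexylamino group pushed density in. The forecaster gave the gem-dimethyl group little weight as hindrance, though it noted that the fused ring held the ketone flat. It reasoned that the start, probably already holding the hydrogen bond from N4-H4 to O6, left the cost of association outside the barrier, and it expected a modest value. It weighed the lost aryl-carbonyl conjugation, the lost metal-hydride bond and the unsaturated amido against the new carbon-hydrogen and oxygen-hydrogen bonds and the hydrogen bond from the alcohol to the amido nitrogen, and it judged the step slightly uphill. It pictured the saddle point as somewhat early to central, with C1-H5 still clearly stretched and Ru5-H5 lengthened modestly.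

How far have the hydrogens travelled? At the transition state C1-H5 is 1.25 Å. O6-H4 is 1.29 Å in the transition state. Ru5-H5 is 1.87 Å at the saddle point. At the transition state N4-H4 measures 1.20 Å. O6-C1 stands at 1.32 Å in the transition state, and at the saddle point Ru5-N4 is 2.08 Å. At the saddle point the angle Ru5-H5-C1 comes to 153°, and at the transition state the angle N4-H4-O6 comes to 166°. The hydride still bridges metal and carbon at the transition state, nearer to carbon, while the proton is on the move. A stop on the way, at an ion pair in which only the hydride has moved, is not ruled out by this method, and it would mean a second saddle point. No bond lengths are given for the start and the end, as too few were checked. The guess for C1-H5 at the transition state, 1.50 Å, ended up 0.25 Å too long. For Ru5-H5 in the transition structure the forecast came to 1.74 Å, 0.13 Å too short.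

Now we write up the energy ladder. OrbMol v2 approximates ωB97M-V/def2-TZVPD, and a small network taught at this level on similar steps corrected the electronic energies. Let us draw the axis. Values are gas-phase electronic energy, measured from the first minimum. We read off a barrier of 27.0 kcal/mol. The start is one located arrangement of the partners, in one conformer, which need not be the lowest. The second minimum sits 15.3 kcal/mol above the first. The end minimum then faces a return barrier of 11.7 kcal/mol. Zero-point energy is not part of the electronic energies, while a hydrogen moves in this step. For the barrier the forecast stood at 10.0 kcal/mol, 17.0 kcal/mol too low. The forecast of 3.0 kcal/mol for the end minus the start turned out 12.3 kcal/mol too low.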